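`CC(C)[C@H:1]1[CH:2]=[N:8][CH2:9]1`

C1-C9 has to break, going by `CC(C)[C@H:1]1[CH:2]=[N:8][CH2:9]1>>CC(C)/[CH:1]=[CH:2]/[N:8]=[CH2:9]`. That is the one sigma bond lost. No bond forms between atoms that were apart. C1-C2 rises to a double bond. N8-C9 rises to a double bond. C2-N8 drops to a single bond. I write these three down as one chain of changes along the atoms C1, C2, N8 and C9.

The reactant is a four-membered ring. I walk round it: C1, C2, N8, C9, and back to C1. The isopropyl group sits on C1, so it stands on one end of the bond that breaks. C9 is a methylene carbon, the other end of that bond. In the product as drawn, the isopropyl group and N8 lie trans across C1-C2.

As drawn, from left to right, this step is a four-electron ring opening of a 1-azetine.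

I fix my terms now: the charges are IAO charges and the bond orders are of Wiberg's kind, in the IAO basis, at B3LYP-D3(BJ)/def2-SVP.

So what do I need to ask? How long is C1-C9 at the top of the path? How far have the three other bonds moved by then? Does either end of the breaking bond collect charge? And how high is the top?

I take the ring bond. The path starts with C1-C9 at 1.56 Å at the reactant end of the path and reaches C1-C9 at 2.12 Å at the transition state. The same bond shows a C1-C9 bond order of 0.60. In terms of progress, C1-C9 stands at 43% of its change in bond order.

Now the chain of three. The saddle point has a C1-C2 bond order of 1.32, an N8-C9 bond order of 1.35 and a C2-N8 bond order of 1.60.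

Where does this point lie between the two ends? The transition state is central. Is there any pause on the way? Along the path the bonds change in one stage.

Next, the charge question. At the carbon bearing the isopropyl group I set C1 with a charge of -0.14 e at the reactant end of the path beside C1 with a charge of -0.17 e at the transition state. At the methylene carbon I set C9 with a charge of -0.13 e at the reactant end of the path beside C9 with a charge of -0.12 e at the transition state.

That leaves the energy. Energies are given in free energy (harmonic, 1 M) at ωB97M-V/def2-TZVP//B3LYP-D3(BJ)/def2-SVP in the gas phase, unless something else is named, and a barrier is counted from the reactant at its lowest located minimum. The climb to this saddle point comes out as a barrier of 33.8 kcal/mol in free energy (harmonic, 1 M) above the reactant at its lowest located minimum at ωB97M-V/def2-TZVP//B3LYP-D3(BJ)/def2-SVP in the gas phase.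

Where does the step end? I land on a reaction energy in free energy (harmonic, 1 M) between the separate, relaxed molecules of the two sides at ωB97M-V/def2-TZVP//B3LYP-D3(BJ)/def2-SVP in the gas phase that comes to -6.4 kcal/mol.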